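On seeing the two structures, the forecaster thought of a four-centre addition. It reasoned that a single bond adding to a double bond through so small a ring would be costly, since the orbitals could not overlap properly there. The reactants are `C/C=C\N` and `CCO`, and the product is the single molecule `CC[C@@H](C)[C@@H](N)O`. With labels the step reads `C/[CH:3]=[CH:6]\N.C[CH2:4][OH:5]>>C[C@@H:3]([C@@H:6](N)[OH:5])[CH2:4]C`. Between reactants and product, C4-C3 forms, O5-C6 forms and C4-O5 breaks. The double bond C6-C3 drops to a single bond. The four reacting atoms C3, C6, O5 and C4 make up the ring at the saddle point.

The forecaster argued that the amino group on C6 should push electrons toward C3. It reasoned that C3 would therefore attack the ethyl carbon C4. It expected positive character to build on C6 as the oxygen left, and it thought that the amino group would steady that charge. The oxygen was then expected to close onto C6 with a lone pair. Against this help, the forecaster judged that a hydroxyl group should leave a saturated carbon poorly when nothing activates it. It also reasoned that no proton transfer would assist. The barrier was therefore expected to stay very high in spite of the polar help.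

On geometry, the forecaster reasoned that handing an alkyl carbon from oxygen to carbon would need a long approach. It expected the oxygen to sit closer to C6 than C4 sits to C3, since C6 should be turning cationic. The forecaster pictured both new bonds as partly made and the old carbon-oxygen bond as largely gone, so that the transition state should be central.

Now to what the calculation gives, beginning with the geometry of the four-membered ring. The saddle point shows C4-C3 at 2.26 Å and O5-C6 at 2.24 Å and C4-O5 at 2.16 Å at the transition state. On the two bonds to oxygen: O5-C6 at the transition state, 2.24 Å, is longer than C4-O5, 2.16 Å.

Distances alone do not tell how much bonding is present, and a word on definitions belongs here: by bond order is meant the Wiberg bond order in the IAO basis, by charge the IAO charge, at B3LYP-D3(BJ)/def2-SVP on the data set's geometries. The calculation gives a C4-C3 bond order of 0.42 at the transition state and a C4-O5 bond order of 0.42. For the two new bonds, the bond order of C4-C3 at the transition state, 0.42, is larger than that of O5-C6, 0.23. The former double bond keeps a C6-C3 bond order of 1.39 at the transition state. As shares of the whole change, C4-O5 has made 57% of its change in bond order, and O5-C6 has made 24% of its change in bond order. On these two bonds to oxygen: C4-O5 is further along than O5-C6 at the transition state. For the third bond, C4-C3 has made 42% of its change in bond order at the transition state. Over the whole ring, on average the three forming and breaking bonds stand at 41% of their change in bond order.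

The forecaster's polar argument makes the charges worth a look. The calculation gives O5 with a charge of -0.78 e and C6 with a charge of 0.10 e. The two carbons of the new carbon-carbon bond appear as C3 with a charge of -0.20 e and C4 with a charge of -0.10 e.

That leaves the energies, and the convention comes before them: barriers are counted from the separate reactants, each as the data set optimised it on its own; unless something else is named they are given in electronic energy, in the gas phase, at B3LYP-D3/TZVP. The energies are the RGD1 data set's own, at B3LYP-D3/TZVP; the set assigned the saddle point to this reaction with a trained classifier and reports no path followed from it at a DFT level; bond orders and charges are ours, at B3LYP-D3(BJ)/def2-SVP on the data set's geometries. For the forward step the calculation gives a barrier in electronic energy at B3LYP-D3/TZVP in the gas phase (above the separate reactants, each as the data set optimised it on its own) that comes to 78.2 kcal/mol. For the balance between the two sides it gives a reaction energy in electronic energy at B3LYP-D3/TZVP in the gas phase (between the molecules of the two sides, each as the data set optimised it on its own) that comes to -22.4 kcal/mol. The way back from the amino alcohol has a 100.6 kcal/mol reverse barrier in electronic energy at B3LYP-D3/TZVP in the gas phase (above the product as the data set optimised it on its own).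

The verdicts can now be taken item by item. On the carbon-carbon distance: the blind forecast of 2.15 Å for C4-C3 at the transition state is 0.11 Å shorter than the calculated value and counts as a hit. On the oxygen's distance to C6: the forecast of 2.02 Å for O5-C6 is 0.22 Å shorter than the calculated value. On the look of the saddle point: the blind forecast that the transition state would be central holds: the saddle point is central. On the height of the barrier: the blind forecast of 48.0 kcal/mol for the barrier in electronic energy at B3LYP-D3/TZVP in the gas phase (above the separate reactants, each as the data set optimised it on its own) lies 30.2 kcal/mol under the calculated value.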